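Question: for the shift of a hydrogen atom between two neighbouring ring carbons of `c1cn[nH]c1`, state what the step is and what barrier each level of theory assigns to one set of optimised structures.

Answer. The reactant, with labels `c1n[nH:4][cH:8][cH:5]1`, is a five-membered ring of three carbons and two adjacent nitrogens. N4 carries a hydrogen and is bonded to C8. C8 carries one hydrogen of its own and is bonded to C5. C5 carries H5, the hydrogen that moves. The remaining ring carbon joins C5 to the second nitrogen, which bears no hydrogen.

In the product, `C1=[C+:5][CH2:8][NH:4][N-]1`, the former H5 stands on C8. The bond C5-H5 breaks and the bond C8-H5 forms. C8 then holds two hydrogens and single bonds to N4 and to C5. C5 is left with no hydrogen and is drawn with a positive formal charge, while the nitrogen next to N4 is drawn with a negative one. The whole change is `c1n[nH:4][cH:8][cH:5]1>>C1=[C+:5][CH2:8][NH:4][N-]1`. At the saddle point the atoms C5, H5 and C8 make up a three-membered ring, and N4-C8, a bond that also changes, lies outside that ring.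

What is open after this reading? How high is the saddle point above the reactant? Where does the charge-separated product lie? And how does the answer differ from one level to the next when the structures are kept as they are?

The conventions come before any energy: the level is B3LYP-D3(BJ)/def2-SVP in the gas phase and the energies are given in electronic energy, unless something else is named; a barrier is counted from the minimum at the reactant end of the path. All three stationary points, the saddle point and the minima on either side, were optimised at that level, and every other level is a single point on those structures.

For the climb at the geometry's own level the result is a barrier in electronic energy above the minimum at the reactant end of the path at B3LYP-D3(BJ)/def2-SVP in the gas phase that comes to 83.1 kcal/mol. The product end is reached with a reaction energy of 78.1 kcal/mol in electronic energy between the minima at the two ends of the path at B3LYP-D3(BJ)/def2-SVP in the gas phase.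

Next comes the same functional and basis set with the dispersion term left off. Here the calculation finds a barrier in electronic energy above the minimum at the reactant end of the path at B3LYP/def2-SVP//B3LYP-D3(BJ)/def2-SVP in the gas phase that comes to 83.1 kcal/mol, and in electronic energy in the gas phase, the change from B3LYP-D3(BJ)/def2-SVP to B3LYP/def2-SVP//B3LYP-D3(BJ)/def2-SVP moves the barrier, counted from the minimum at the reactant end of the path, by 0.0 kcal/mol, which counts as about the same.

Then the two levels with the triple-zeta basis set. One of them yields a barrier in electronic energy above the minimum at the reactant end of the path at M06-2X/def2-TZVP//B3LYP-D3(BJ)/def2-SVP in the gas phase that comes to 82.5 kcal/mol, along with a reaction energy of 79.3 kcal/mol in electronic energy between the minima at the two ends of the path at M06-2X/def2-TZVP//B3LYP-D3(BJ)/def2-SVP in the gas phase. Against the geometry's own level, in electronic energy in the gas phase, the change from B3LYP-D3(BJ)/def2-SVP to M06-2X/def2-TZVP//B3LYP-D3(BJ)/def2-SVP moves the barrier, counted from the minimum at the reactant end of the path, by 0.6 kcal/mol, which counts as about the same.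

The other one assigns the step a barrier in electronic energy above the minimum at the reactant end of the path at ωB97M-V/def2-TZVP//B3LYP-D3(BJ)/def2-SVP in the gas phase that comes to 80.1 kcal/mol, and the product end comes with a reaction energy of 76.4 kcal/mol in electronic energy between the minima at the two ends of the path at ωB97M-V/def2-TZVP//B3LYP-D3(BJ)/def2-SVP in the gas phase. As for the shift, in electronic energy in the gas phase, the change from B3LYP-D3(BJ)/def2-SVP to ωB97M-V/def2-TZVP//B3LYP-D3(BJ)/def2-SVP lowers the barrier, counted from the minimum at the reactant end of the path, by 3.0 kcal/mol.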